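In `c1csc([C:1]#[N+:3][O-:4])c1.CCO[C:7]#[CH:5]>>CCO[c:7]1[o:4][n:3][c:1](-c2cccs2)[cH:5]1`, two bonds have to be made, C1-C5 and O4-C7. No bond is drawn as breaking outright: C1-N3 and C5-C7 are triple bonds on the left and ring bonds on the right, and N3-O4 ends up inside the ring as well. C1 carries the thiophene ring, C7 the ethoxy group and C5 its hydrogen, so C1, N3, O4, C7 and C5 close a ring of five atoms. The step drawn here, read from left to right, is a 1,3-dipolar cycloaddition of a nitrile oxide to an alkyne.

How high is the barrier to this closure? How far does that figure move when the kind of energy changes, and how far when the level of theory changes on the same structures? What follows is electronic energy at ωB97M-V/def2-TZVP on geometries from B3LYP-D3(BJ)/def2-SVP in the gas phase, with each barrier counted from the separated molecules, wherever nothing else is named. In the calculation, the saddle point, where the reacting atoms form a ring of five atoms, carries a 12.8 kcal/mol barrier at ωB97M-V/def2-TZVP//B3LYP-D3(BJ)/def2-SVP in the gas phase, in electronic energy, above the separated molecules.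

The kinds of energy can now be taken one at a time. With zero-point energy included, the saddle point stands at a 13.0 kcal/mol barrier at ωB97M-V/def2-TZVP//B3LYP-D3(BJ)/def2-SVP in the gas phase, in electronic energy with zero-point energy, above the separated molecules. Enthalpy is the next kind, and it gives a 12.8 kcal/mol barrier at ωB97M-V/def2-TZVP//B3LYP-D3(BJ)/def2-SVP in the gas phase, in enthalpy, above the separated molecules. Free energy with harmonic vibrations comes to a 24.7 kcal/mol barrier at ωB97M-V/def2-TZVP//B3LYP-D3(BJ)/def2-SVP in the gas phase, in free energy (harmonic, 1 atm), above the separated molecules. The treatment of low modes after Grimme places the entropy of each vibration between that of a harmonic oscillator and that of a free rotor, nearer the rotor the softer the vibration, while zero-point energy and enthalpy stay harmonic. With the low modes handled in this way, the saddle point stands at a 26.0 kcal/mol barrier at ωB97M-V/def2-TZVP//B3LYP-D3(BJ)/def2-SVP in the gas phase, in free energy (low modes after Grimme, 1 atm), above the separated molecules. The standard state is the remaining choice. Changing it gives a 22.9 kcal/mol barrier at ωB97M-V/def2-TZVP//B3LYP-D3(BJ)/def2-SVP in the gas phase, in free energy (harmonic, 1 M), above the separated molecules. The same standard state with the low modes after Grimme comes to a 24.1 kcal/mol barrier at ωB97M-V/def2-TZVP//B3LYP-D3(BJ)/def2-SVP in the gas phase, in free energy (low modes after Grimme, 1 M), above the separated molecules. The step from electronic energy to free energy can also be followed at the level that supplied the geometries. Going from electronic energy to free energy (harmonic, 1 atm) at B3LYP-D3(BJ)/def2-SVP in the gas phase raises the barrier, counted from the separated molecules, by 11.9 kcal/mol.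

The kind of energy now stays electronic, and the structures stay untouched, while the level of theory changes. Keeping the structures of the saddle point and of the minima on both sides as B3LYP-D3(BJ)/def2-SVP gave them, the barrier in electronic energy above the separated molecules in the gas phase is 7.7 kcal/mol at B3LYP-D3(BJ)/def2-SVP, 13.2 kcal/mol at M06-2X/6-311+G(d,p), 13.1 kcal/mol at ωB97X-D/6-311+G(d,p) and 12.8 kcal/mol at ωB97M-V/def2-TZVP. Two of these levels can also be set directly against the level of the geometries. With B3LYP-D3(BJ)/def2-SVP as the reference, M06-2X/6-311+G(d,p)//B3LYP-D3(BJ)/def2-SVP gives a barrier, counted from the separated molecules, that is 5.5 kcal/mol higher, in electronic energy in the gas phase. Likewise, with B3LYP-D3(BJ)/def2-SVP as the reference, ωB97X-D/6-311+G(d,p)//B3LYP-D3(BJ)/def2-SVP gives a barrier, counted from the separated molecules, that is 5.4 kcal/mol higher, in electronic energy in the gas phase.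

What remains is where the step leads, to the product `CCOc1cc(-c2cccs2)no1`. The step shows a -82.7 kcal/mol reaction energy at B3LYP-D3(BJ)/def2-SVP in the gas phase, in electronic energy, between the minima at the two ends of the path. The same step has a -89.9 kcal/mol reaction energy at ωB97M-V/def2-TZVP//B3LYP-D3(BJ)/def2-SVP in the gas phase, in electronic energy, between the minima at the two ends of the path.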